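This discussion concerns one step of one molecule, and it takes the energies and bond orders as the model gives them. At the reactant end of the path stands the left side of the reaction as drawn: `C[C:1]([CH3:8])=[C:6](C)[CH-:2][N+:9]#[C:7]C(F)F>>C[C:1](=[CH2:8])/[C:6](C)=[CH:2]\[N:9]=[CH:7]\C(F)F`. On that side C2 carries the formal negative charge and N9 the formal positive charge. N9 is joined to C2 and, by a triple bond, to C7, which bears the difluoromethyl group. C2 is joined to C6, which bears a methyl group and is double-bonded to C1. C1 carries two methyl groups: C8 is the carbon of one of them, and H8 is one of the hydrogens on C8.

The right side has C8 as a methylene end on C1; C2 bears a single hydrogen, N9 is double-bonded to C7, C7 carries the former H8 beside the difluoromethyl group, and no formal charge remains. The chain that H8 crosses runs C8, C1, C6, C2, N9, C7, six atoms from end to end. As drawn, from left to right, this step is a [1,6] shift of hydrogen from a methyl group, cis to the dipole on the far carbon of the vinyl group, to the nitrile carbon of a C-vinyl nitrile ylide, giving a 2-azatriene.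

Throughout, by bond order is meant the Wiberg bond order in the IAO basis. One bond forms and one breaks: H8-C7 forms, H8-C8 breaks. Along the chain, C8-C1 rises to a double bond, C6-C2 rises to a double bond and C1-C6 drops to a single bond. What the drawing leaves open is how high the path goes, where on it the transition state lies, and what energy separates its two ends.

For the numbers that enter below, here the level is B3LYP-D3(BJ)/def2-SVP in the gas phase, energies are told in electronic energy and a barrier is measured from the minimum at the reactant end of the path, save where something else is named. At the start, look at H8 and its two partners, C8 and C7. 3% of the way along the stretch of the path in which the bonds change, the electronic energy at B3LYP-D3(BJ)/def2-SVP in the gas phase lies 4.9 kcal/mol above the minimum at the reactant end of the path; H8-C7 measures 2.05 Å (bond order 0.06), H8-C8 measures 1.12 Å (0.89).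

Where does the transition state lie? The transition state is reached at 53% of the stretch of the path in which the bonds change. How high is it? The climb comes out as a 9.6 kcal/mol barrier above the minimum at the reactant end of the path, in electronic energy at B3LYP-D3(BJ)/def2-SVP in the gas phase. Right beside it stands a 14.5 kcal/mol barrier above the minimum at the reactant end of the path, in electronic energy at ωB97M-V/def2-TZVP//B3LYP-D3(BJ)/def2-SVP in the gas phase. Is the transition state early or late? Judged by how far the bond changes have come, the transition state is early. The path runs in one stage.

Past that point, look again at H8 between C7 and C8. 76% of the way along the stretch of the path in which the bonds change, the electronic energy at B3LYP-D3(BJ)/def2-SVP in the gas phase lies 0.2 kcal/mol below the minimum at the reactant end of the path; H8-C7 measures 1.13 Å (bond order 0.78), H8-C8 measures 1.69 Å (0.13). At 76% of that stretch the path is not yet at its end: the energy there lies 21.0 kcal/mol above the minimum at the product end of the path. For the whole path the calculation gives a reaction energy of -21.2 kcal/mol between the minima at the two ends of the path, in electronic energy at B3LYP-D3(BJ)/def2-SVP in the gas phase.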